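Note to self: in the step below, how far has the one new bond come at the top of the climb, and what does that top cost?

`C[C:2](=[CH2:4])[CH-:8][N+:1](c1ccc(Cl)cc1)=[CH2:5]>>C[C:2]1=[CH:8][N:1](c2ccc(Cl)cc2)[CH2:5][CH2:4]1`

Left side, atom by atom. C8 carries the formal minus and one hydrogen, and it sits between N1 and C2. N1 carries the formal plus, the chlorophenyl group and a double bond to the methylene end C5. C2 carries a methyl group and a double bond to the other methylene end, C4. The right side is a neutral five-membered ring. Its members are N1, C5, C4, C2 and C8.

The step drawn here, read from left to right, is a 1,5-electrocyclisation of a C-vinyl azomethine ylide.

Bookkeeping from the drawing: C5-C4 forms, and nothing breaks. N1-C5 drops to a single bond, C2-C4 drops to a single bond, and C8-C2 rises to a double bond. The chlorophenyl group stays on N1 and the methyl group stays on C2, so each group sits right beside the atoms that change.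

Open questions. How long is the forming bond at the top? Where does that top lie between the two ends? Have the three redrawn bonds moved by then? Do the two closing ends change their charge as they approach each other?

For the bond orders and charges, charges are IAO charges and bond orders are Wiberg bond orders in the IAO basis, at B3LYP-D3(BJ)/def2-SVP.

Start with the distance. The optimised structure has C5-C4 at 2.51 Å at the transition state, against C5-C4 at 1.55 Å at the product end of the path. The new bond carries a C5-C4 bond order of 0.42 at the transition state, and C5-C4 stands at 30% of its change in bond order. The three redrawn bonds show an N1-C5 bond order of 1.27, a C8-C2 bond order of 1.45 and a C2-C4 bond order of 1.44. The transition state is early, and the path has a single stage.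

Now the two closing ends. The calculation has -0.34 e on C5 at the reactant end of the path, then -0.28 e on C5 at the transition state. The other end shows -0.36 e on C4 at the reactant end of the path, then -0.35 e on C4 at the transition state.

That leaves the cost, and for it, the level here is ωB97M-V/def2-TZVP//B3LYP-D3(BJ)/def2-SVP in the gas phase and the kind of energy electronic energy, save where another is named; a barrier is measured from the minimum at the reactant end of the path. The climb comes out as an 8.1 kcal/mol barrier in electronic energy above the minimum at the reactant end of the path at ωB97M-V/def2-TZVP//B3LYP-D3(BJ)/def2-SVP in the gas phase. And where does the step end, once the ring is closed? The path finishes with a -49.8 kcal/mol reaction energy in electronic energy between the minima at the two ends of the path at ωB97M-V/def2-TZVP//B3LYP-D3(BJ)/def2-SVP in the gas phase.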